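`C[C:3]#[N+:1][O-:4].CN(C)/[CH:9]=[CH:2]/C#N`

Five atoms make up the ring in which the bonds change: C3, N1 and O4 from one molecule, C9 and C2 from the other. The molecule holding C3, N1 and O4 is acetonitrile oxide, `C[C:3]#[N+:1][O-:4]`. Its three reacting atoms form a chain: C3 carries a methyl group and is triply bonded to N1, N1 carries the formal positive charge, and O4, bonded to N1, carries the formal negative charge. The partner is the alkene `CN(C)/[CH:9]=[CH:2]/C#N`, with its double bond between C9 and C2. C9 bears a hydrogen and a dimethylamino group, attached through the amine nitrogen. C2 bears a hydrogen and a cyano group, attached through the nitrile carbon. As drawn, the dimethylamino and cyano groups stand on opposite sides of the double bond.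

The whole reaction is `C[C:3]#[N+:1][O-:4].CN(C)/[CH:9]=[CH:2]/C#N>>CN(C)[C@H:9]1[C:3](C)=[N:1][O:4][C@@H:2]1C#N`. Two bonds form in it: C3-C9 forms between the carbon of the oxide and the alkene carbon with the amino group, and O4-C2 forms between the oxygen and the alkene carbon with the cyano group. In the same step, C3-N1 drops to a double bond and C9-C2 drops to a single bond. No bond breaks as drawn.

The product is `C[C:3]1=[N:1][O:4][C@H:2](C#N)[C@H:9]1N(C)C`, a neutral five-membered ring with its oxygen and nitrogen next to each other. Going round the ring, the atoms run C3, N1, O4, C2, C9 and back to C3. C3 keeps the methyl group. C9, between C3 and C2, keeps its hydrogen and the dimethylamino group. C2, between C9 and O4, keeps its hydrogen and the cyano group. N1 carries no substituent. C9 and C2 are both drawn as stereocentres.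

33 reactions that we have computed ourselves make up a card of this reaction's class: each, as drawn, a 1,3-dipolar cycloaddition of a nitrile oxide to an alkene, each with a path that joins its two ends; all of them pair a nitrile oxide with an (E)-1,2-disubstituted alkene, and vary in the group on the nitrile oxide's carbon and in the (E) group on the beta carbon of the unsaturated nitrile. Energies are electronic energies at ωB97M-V/def2-TZVP//B3LYP-D3(BJ)/def2-SVP in the gas phase; a barrier counts from the separated molecules. The card's barriers have a median of 14.0 kcal/mol; eight of ten lie between 10.8 kcal/mol and 21.3 kcal/mol. As an estimate for a member left out, the median of the others has a mean absolute error of 4.5 kcal/mol; for 9% of the members it lies within two kcal/mol. For this reaction the estimate, the median of the other members, is 14.0 kcal/mol. Calculated, the barrier is 22.2 kcal/mol. Among the card's barriers this one lies over the upper end of the span that holds eight of ten. The estimate missed by 8.2 kcal/mol, too low; that is larger than the card's mean error of 4.5 kcal/mol. At the saddle point, C3-C9 measures 2.04 Å to 2.20 Å in eight of ten of the card's reactions, 2.14 Å by the card's estimate and 2.04 Å in the calculation; O4-C2 measures 2.25 Å to 2.45 Å in eight of ten of the card's reactions, 2.32 Å by the card's estimate and 2.28 Å in the calculation. Judged by how far the bond changes have come, the transition state is early.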